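What happens to the bonds in this step, and how does its barrier compare between two kinds of calculation?

Two bonds have to be broken in `COC(=O)[C@:5]12[C@H](SC)[C@@H](C)[C@H:3]([CH:9]=[CH:7]1)[O:1][C:8]2=O>>COC(=O)[C:5]1=[CH:7][CH:9]=[CH:3][C@H](C)[C@H]1SC.O=[C:8]=[O:1]`, C5-C8 and C3-O1, and the atoms they join end up in separate molecules; every other change is a shift of double bonds among atoms already bonded. As drawn, from left to right, this step is a retro-Diels-Alder loss of carbon dioxide from the bicyclic adduct of a 2-pyrone and an alkene.

The reactant has two bridgeheads, C5 and C3, joined by three bridges of two atoms each, so every ring in it is six-membered. C5 carries a methyl ester group and is bonded to C7, to the carbonyl carbon C8, and to a saturated carbon bearing a methylthio group. C3 carries a hydrogen and is bonded to C9, to the ring oxygen O1, and to a saturated carbon bearing a methyl group. One bridge is the double bond C7-C9, one is the lactone unit O1-C8, and the third is the pair of saturated carbons named above, bonded to each other.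

With C5-C8 and C3-O1 broken, C5-C7 rises to a double bond, C9-C3 rises to a double bond, and C7-C9 drops to a single bond. The six-carbon ring of `COC(=O)[C:5]1=[CH:7][CH:9]=[CH:3][C@H](C)[C@H]1SC` now holds a diene, in which C5 bears the ester group and C3 its hydrogen, each as an alkene carbon. O1-C8 rises to a double bond, and C8 with its two oxygens is `O=C=O`.

Both barriers are electronic energies in the gas phase, counted from the reactant at its lowest located minimum, on geometries from B3LYP-D3(BJ)/def2-SVP. At B3LYP/def2-SVP this step's barrier is 29.3 kcal/mol, at B3LYP-D3(BJ)/def2-SVP 28.9 kcal/mol: a move by -0.4 kcal/mol. Its class, 244 steps computed alike, has a median of -0.3 kcal/mol for that change, with eight of ten from -0.7 kcal/mol to +0.2 kcal/mol: this step lies inside that span. The class's median move is small, -0.3 kcal/mol, so it is the allowance that counts; the barrier at B3LYP-D3(BJ)/def2-SVP of a next step computed alike is estimated by its barrier at B3LYP/def2-SVP with the class's median added, give or take 0.5 kcal/mol: of the steps counted, eight of ten or more bear that out. If nothing is added, this step's barrier at B3LYP/def2-SVP is 0.4 kcal/mol off the one at B3LYP-D3(BJ)/def2-SVP; with the median added the sum reads 29.0 kcal/mol and misses by 0.1 kcal/mol: within the allowance. This step belongs to the 244 steps counted. B3LYP-D3(BJ)/def2-SVP puts this step's barrier too low: on the same geometries ωB97M-V/def2-TZVP gives 36.4 kcal/mol.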